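Start with the groups at the reacting atoms in `[H]/N=C(\C)[N+:8](C)([O-:3])[CH:5]=C`: N8 is a four-coordinate nitrogen with a formal plus charge, and it bears O3, the vinyl carbon C5, a methyl group and an imine carbon. O3 is a terminal oxygen with a formal minus charge, bonded to N8 alone. The step as drawn: `[H]/N=C(\C)[N+:8](C)([O-:3])[CH:5]=C>>[H]/N=C(\C)[N:8](C)[O:3][CH:5]=C`. A carbon-oxygen bond forms and a carbon-nitrogen bond breaks: this pattern the step shares with the other members of its class, steps that start from one molecule, all from a public data set, all recomputed alike. The sorting looks at the changing bonds and at which of them share an atom, at nothing beyond in the molecule; the members hold up to 10 non-hydrogen atoms. Note to self: the reactant is a neutral amine oxide, with its two formal charges on directly bonded atoms. C5 carries one hydrogen and a double bond to a terminal methylene carbon. The imine carbon on N8 has its own methyl group and a double bond to a nitrogen that carries one hydrogen. The two changing bonds share C5, the atom that changes partner: C5-O3 forms and N8-C5 breaks. What is new in the product `[H]/N=C(\C)[N:8](C)[O:3][CH:5]=C` is the link between the vinyl group and oxygen: O3 now bears C5 and N8 as a neutral two-coordinate oxygen, N8 is a neutral three-coordinate nitrogen, and both formal charges are gone. On geometries from B3LYP-D3(BJ)/def2-SVP throughout: electronic energies in the gas phase, with barriers from the minimum at the reactant end of the path. 31.8 kcal/mol at M06-2X/def2-TZVP, 31.7 kcal/mol at ωB97M-V/def2-TZVP: this step's barrier moves by -0.1 kcal/mol between the two. Of its class 145 steps are computed alike: for them that move has a median of -2.1 kcal/mol, and eight of ten lie between -3.2 kcal/mol and +0.1 kcal/mol: this step lies inside that span. The class moves by -2.1 kcal/mol in the median, by less than its allowance; on a single step the median may help or not; what carries over to a next step computed alike is the barrier at M06-2X/def2-TZVP plus the class's median, with an allowance of 2.2 kcal/mol, as an estimate of the barrier at ωB97M-V/def2-TZVP: of the steps counted, eight of ten or more bear that out. With nothing added this step's barriers at M06-2X/def2-TZVP and at ωB97M-V/def2-TZVP lie 0.1 kcal/mol apart; the sum with the median, 29.7 kcal/mol, is 2.0 kcal/mol off, within the allowance; on this step the median added makes the miss larger, not smaller. This step is itself among the 145 steps counted.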